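`[N-:5]=[N+:9]=[O:2].C/[CH:1]=[CH:3]\C1CCC1`

Bonds to make: O2-C3 and N5-C1, in `[N-:5]=[N+:9]=[O:2].C/[CH:1]=[CH:3]\C1CCC1>>C[C@@H:1]1[N:5]=[N:9][O:2][C@@H:3]1C1CCC1`. The step drawn here, read from left to right, is a 1,3-dipolar cycloaddition of nitrous oxide to an alkene. Nothing in the drawing comes apart completely: O2-N9 drops to a single bond, and C3-C1 drops to a single bond. The nitrous oxide is an open chain of three atoms, N5, N9 and O2, with N9 in the middle and a double bond drawn on each side of it. N5 carries the negative formal charge, N9 carries the positive one, and O2 is the uncharged end of the chain. The alkene has its double bond between C1 and C3, and each of these carbons carries one hydrogen. C1, the carbon that meets N5, bears a methyl group. C3, the carbon that meets O2, bears a cyclobutyl group, and the methyl and cyclobutyl groups are drawn cis across C1-C3. The product has a new five-membered ring, running C1, N5, N9, O2, C3, and neither N5 nor N9 carries a formal charge there. C1 and C3 are stereocentres in the product. Every barrier here is an electronic energy at B3LYP-D3(BJ)/def2-SVP; every barrier is taken from the separated molecules; the structures are the gas-phase ones throughout, and a solvent model is laid on them in single-point calculations. For this step the calculation gives a barrier of 21.7 kcal/mol in a conductor-like polarizable continuum model of acetonitrile and of 20.6 kcal/mol in the SMD (solvation model based on density) continuum model of acetonitrile, a shift of -1.1 kcal/mol with the change of model. Looking at all 284 counted steps of this class, eight of ten shifts lie from -1.9 kcal/mol to -1.2 kcal/mol, around a median of -1.5 kcal/mol; this step is one of the counted; it lies above that span. Should a further step of the class come up, take 1.5 kcal/mol off the value in the conductor-like model of acetonitrile, and the result estimates that step's barrier in the SMD model of acetonitrile, in most cases within 0.4 kcal/mol, the span's greatest distance from the median; what the margin covers is the shift's spread among the counted steps, not a model's error. For the step at hand, 21.7 kcal/mol less 1.5 kcal/mol gives 20.2 kcal/mol, while the SMD model of acetonitrile gives 20.6 kcal/mol; the gap, 0.4 kcal/mol, lies inside the margin; the barrier in the conductor-like model of acetonitrile, left as it is, lies 1.1 kcal/mol from the value computed in the SMD model of acetonitrile; a step past the span's end nearer the median may still be inside the margin, which goes by the longer side.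

How often such an estimate holds was counted on some computed cases of the class; for further cases it may hold less often.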